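Look at the step as drawn, `C[C:8]#[C:9][CH2:4][O:5][S@@:2](=O)c1ccccc1Cl>>C[C:8](=[C:9]=[CH2:4])[S:2](=O)(c1ccccc1Cl)=[O:5]`, and start with the groups at the reacting atoms. The step drawn here, read from left to right, is a [2,3] rearrangement of a propargyl sulfinate to an allenyl sulfone. What do you see at the alkyne? C8 carries a methyl group, C9 carries the methylene carbon C4, and C8-C9 is the triple bond. What sits on C4? Two hydrogens and O5, and O5 is bonded to S2. That sulfur is a stereocentre as drawn: it bears O5, a doubly bonded oxygen and a benzene ring with a chlorine ortho to the sulfur. Which bonds must change? C4-O5 breaks and C8-S2 forms. At the saddle point the reacting atoms C8, C9, C4, O5 and S2 form a ring of five atoms. And what is new in the product? S2 is joined to C8 and bears two doubly bonded oxygens, O5 among them. C9-C4 rises to a double bond and C8-C9 is now a double bond, which gives you an allene with a methylene end at C4, while C8 bears the methyl group and the sulfonyl group.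

Both barriers are electronic energies in the gas phase, counted from the reactant at its lowest located minimum, on geometries from B3LYP-D3(BJ)/def2-SVP. From M06-2X/def2-TZVP to ωB97M-V/def2-TZVP this step's barrier goes from 35.2 kcal/mol to 33.1 kcal/mol: by -2.1 kcal/mol. The 85 steps of its class computed alike show -2.7 kcal/mol in the median for that change, eight of ten between -3.8 kcal/mol and -1.9 kcal/mol: this step lies inside that span. Add the class's median to a barrier at M06-2X/def2-TZVP: in eight of ten or more of these steps the sum lay within 1.1 kcal/mol of the barrier at ωB97M-V/def2-TZVP; on a next step of the class allow for as much. Left as they are, this step's two barriers are 2.1 kcal/mol apart; with the median added the sum reads 32.5 kcal/mol and misses by 0.6 kcal/mol: within the allowance. This step does not belong to the 85 steps counted.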